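What path does the step `C[C@:8]12[N:9]=[N:4][C@H:6]([N:11]=[N:3]1)[C:7](CO)=[CH:5]2>>C[c:8]1[n:9][n:4][cH:6][c:7](CO)[cH:5]1.[N:11]#[N:3]` take, and how high is its barrier?

C8 carries a methyl group and is bonded to N3, N9 and C5. C6 carries a hydrogen and is bonded to N11, N4 and C7. C7 bears the hydroxymethyl group and shares a double bond with C5, so that C5 and C7 form the carbon bridge between C8 and C6. The two other bridges between these carbons are nitrogen pairs, N9 with N4 and N3 with N11. The bonds that break are C8-N3 and N11-C6. The atoms N3 and N11 leave as `N#N`, and C8, N9, N4, C6, C7 and C5 stay behind as the ring of `Cc1cc(CO)cnn1`.

As drawn, from left to right, this step is a retro-Diels-Alder loss of dinitrogen from the bicyclic adduct of an azine and an alkyne.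

The forecaster reasoned that loss of dinitrogen from a bicyclic framework should release a great deal of energy. From so large a driving force one would expect an early transition state. The forecaster argued that the barrier should then be low, with the bridge already aligned for departure. The forecaster thought that the methyl group on C8 should help that carbon as its bond loosens. It expected C8-N3 to lengthen ahead of N11-C6. The forecaster judged that a discrete intermediate would lie far above the smooth route, so the path should run in one stage.

Turning to the calculation, here the level is B3LYP-D3(BJ)/def2-SVP in the gas phase, energies are told in electronic energy and a barrier is measured from the minimum at the reactant end of the path, save where something else is named. By bond order is meant the Wiberg bond order in the IAO basis.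

The bonds to watch are C8-N3 and N11-C6. The point at 1% of the stretch of the path in which the bonds change has an electronic energy at B3LYP-D3(BJ)/def2-SVP in the gas phase of 0.3 kcal/mol above the minimum at the reactant end of the path, with 1.58 Å for C8-N3 (bond order 0.84), 1.56 Å for N11-C6 (0.87).

Where does the transition state lie? The transition state is reached at 14% of the stretch of the path in which the bonds change. The blind forecast that the transition state would be early holds: the two breaking bonds have made 23% of their change in bond order at the transition state, on average: by that measure (under 40% early, over 60% late) it is early; where it lies on the way, in per cent of the stretch, is another measure.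

How high is the barrier? The calculation gives a barrier of 2.2 kcal/mol at ωB97M-V/def2-TZVP//B3LYP-D3(BJ)/def2-SVP in the gas phase, in electronic energy, above the minimum at the reactant end of the path, and beside it stands a barrier of 1.2 kcal/mol at B3LYP-D3(BJ)/def2-SVP in the gas phase, in electronic energy, above the minimum at the reactant end of the path. The blind forecast of 14.0 kcal/mol for the barrier in electronic energy above the minimum at the reactant end of the path at B3LYP-D3(BJ)/def2-SVP in the gas phase proved 12.8 kcal/mol too high.

Do C8-N3 and N11-C6 change together or one after the other? The blind forecast that C8-N3 would change before N11-C6 along the path does not hold: along the path C8-N3 and N11-C6 change together. Taking the two bonds singly, C8-N3 reaches half of its change at 32% of the stretch of the path in which the bonds change, and N11-C6 reaches half of its change at 33% of that stretch. At the transition state, C8-N3 and N11-C6 are about equally far along.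

As to the shape of the profile, the blind forecast that the path would run in one stage holds: the path runs in one stage.

The same two bonds, C8-N3 and N11-C6, are the ones to read again further along. The point at 52% of the stretch of the path in which the bonds change has an electronic energy at B3LYP-D3(BJ)/def2-SVP in the gas phase of 15.4 kcal/mol below the minimum at the reactant end of the path, with 2.05 Å for C8-N3 (bond order 0.23), 2.03 Å for N11-C6 (0.25).

The point at 52% of that stretch is not the path's end: its energy stands 46.8 kcal/mol above the minimum at the product end of the path. The step has a -62.2 kcal/mol reaction energy at B3LYP-D3(BJ)/def2-SVP in the gas phase, in electronic energy, between the minima at the two ends of the path.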